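`[Pd:3]([Cl:6])(<-[P:4](C(C)(C)C)(c1c(-c2ccccc2)cccc1)C(C)(C)C)[CH2:2][CH2:1]c1c(-c2oc(C(Sc3nncs3)=O)cc2)cccc1`

The benzene ring on C1, the furan ring at its ortho position, the thioester on that furan with the thiadiazole ring on its sulfur, and the bonds from Pd3 to P4 and to Cl6 all stay in place across this step: `[Pd:3]([Cl:6])(<-[P:4](C(C)(C)C)(c1c(-c2ccccc2)cccc1)C(C)(C)C)[CH2:2][CH2:1]c1c(-c2oc(C(Sc3nncs3)=O)cc2)cccc1>>[PdH:3]<-1(<-[CH2:2]=[CH:1]1c1ccccc1-c1oc(cc1)C(=O)Sc1nncs1)(<-[P:4](c1ccccc1-c1ccccc1)(C(C)(C)C)C(C)(C)C)[Cl:6]`

What happens here is the loss of a beta hydrogen from a palladium alkyl to the metal. The ligands on Pd3 at the start include a biphenylyl di-tert-butylphosphine and chloride. OrbMol v2 (a neural network potential) produced both energies and geometries. It is not drawn, but at the start H1 and C1 are already held by Pd3, an agostic contact. An arrow in the drawing shows a ligand atom that lends electrons to the metal, and neighbouring carbons with arrows are held side-on as one unit. As drawn, Pd3-H1 forms, and C1-H1 breaks; C1 joins Pd3 as part of the bound alkene. At the start C2 stands across Pd3 from P4, at the end the former H1 from Cl6, and no rearranged form was computed.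

A blind forecast, given the structures, the kind of step and a remark on the starting form but no number, took the start for an agostic complex whose carbon-hydrogen bond was already stretched, with the metal in effect holding a vacant site, and it judged that the barrier would lie far below that of a full elimination from an open alkyl. Only the shift of H1 from a bridging position onto the metal remained, it reasoned, while C1 and C2 became a side-on alkene. It judged the placing of C2 opposite P4 an unfavourable pairing of strong donors that destabilised the start somewhat, and it saw this relieved at the end, where the alkene took the site opposite phosphorus and the hydride landed opposite chloride, a weak donor that tolerated it well. The aryl group on C1 was thought to weaken the breaking bond and to give a styrene-like alkene able to accept back-donation from the metal, while the furyl thioester, for all its crowding and mild electron withdrawal, lay remote from the changing bonds. The phosphine was taken to favour a compact core and to crowd both ends about equally. Trading a strong carbon-hydrogen bond for a palladium-hydrogen bond and a modest alkene bond looked slightly uphill for a neutral hydride alkene complex, and the barrier was placed only a little above that step. The saddle point was pictured as product-like at the metal, with the hydride almost formed and the carbon-hydrogen bond clearly broken.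

The calculation can be followed one bond at a time, beginning with the moving hydrogen. In the reactant form C1-H1 is 1.23 Å, at the saddle point 1.61 Å, and the guess of 1.50 Å for C1-H1 at the saddle ended up 0.11 Å too short. Pd3-H1 is 1.54 Å in the transition state and 1.50 Å in the product form; for Pd3-H1 in the transition structure the forecast came to 1.59 Å, 0.05 Å too long. The alkene takes shape in the next distances. Pd3-C1 passes from 2.28 Å in the reactant form to 2.26 Å in the transition state. Pd3-C2 is 2.01 Å in the reactant form, 2.13 Å in the transition state and 2.32 Å in the product form. In the reactant form C2-C1 is 1.47 Å, at the saddle point 1.40 Å, in the product form 1.36 Å. The remaining ligands follow. In the reactant form Pd3-P4 is 2.42 Å, at the transition state 2.35 Å, in the product form 2.29 Å. Pd3-Cl6 is 2.35 Å in the reactant form, 2.40 Å in the transition structure and 2.44 Å in the product form. At the saddle point the angle P4-Pd3-H1 is 86°, in the product form 75°.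

OrbMol v2 aims to copy ωB97M-V/def2-TZVPD, and a small network taught at that level on similar steps corrected its electronic energies. The energies below carry that correction. The zero is the starting minimum, in gas-phase electronic energy. The path crosses a saddle point 1.5 kcal/mol above the start. A single starting conformer stands behind the barrier. The guess for the barrier, 4.5 kcal/mol, lay 3.0 kcal/mol too high. Counted from the start, the final form is 2.1 kcal/mol lower, and on the end minus the start the forecaster offered 2.5 kcal/mol, which is 4.6 kcal/mol too high. One barrier of the step, forward or back, lies near the method's error. Electronic energies contain no zero-point energy, while a hydrogen moves in this step. Just this step of the cycle was calculated.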